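`C/[C-:3]=C(\N)[N+:2](C)(N)[CH3:8]`

Read as drawn, the reactant places its two formal charges on atoms that share one neighbour. C3 carries the formal negative charge and a single methyl group, and it is double-bonded to a carbon that also holds an amino group. That same carbon holds N2, which carries the formal positive charge and has four substituents: the alkene carbon, an amino group and two methyl groups, one of them C8. The reaction is `C/[C-:3]=C(\N)[N+:2](C)(N)[CH3:8]>>C[C:3](=C(N)[N:2](C)N)[CH3:8]`. Two bonds change: C8-C3 forms and C8-N2 breaks. So the methyl group C8 passes from N2 to C3, two atoms joined through the same carbon. Both formal charges are gone in the product, where C3 bears two methyl groups and N2 bears one.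

The saddle point of this step and the minima on both sides were optimised at B3LYP-D3(BJ)/def2-SVP; each further level here is a single point on those geometries. How high is the barrier to the passage of C8 from N2 to C3? How far does that number differ from one level to another? And what separates the two ends of the path? What follows is electronic energy at B3LYP-D3(BJ)/def2-SVP in the gas phase wherever nothing else is named, with each barrier counted from the minimum at the reactant end of the path.

Three further levels stand beside the geometry's own, and their shifts come first. The first of the three keeps the basis set of the geometry's own level. Here, in electronic energy in the gas phase, the change from B3LYP-D3(BJ)/def2-SVP to B3LYP/def2-SVP//B3LYP-D3(BJ)/def2-SVP moves the barrier, counted from the minimum at the reactant end of the path, by 0.3 kcal/mol, which counts as about the same. The second differs in functional and basis set both. For this step, in electronic energy in the gas phase, the change from B3LYP-D3(BJ)/def2-SVP to M06-2X/def2-TZVP//B3LYP-D3(BJ)/def2-SVP raises the barrier, counted from the minimum at the reactant end of the path, by 5.2 kcal/mol. The third again differs in both. On this saddle point, in electronic energy in the gas phase, the change from B3LYP-D3(BJ)/def2-SVP to ωB97M-V/def2-TZVP//B3LYP-D3(BJ)/def2-SVP raises the barrier, counted from the minimum at the reactant end of the path, by 4.8 kcal/mol.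

That leaves the heights themselves, for the passage of the methyl group between the two atoms. In the calculation, with the saddle point and the minima on both sides kept as optimised at B3LYP-D3(BJ)/def2-SVP, the barrier in electronic energy above the minimum at the reactant end of the path in the gas phase comes to 40.7 kcal/mol at B3LYP-D3(BJ)/def2-SVP, 40.3 kcal/mol at B3LYP/def2-SVP, 45.9 kcal/mol at M06-2X/def2-TZVP and 45.4 kcal/mol at ωB97M-V/def2-TZVP.

From `C/[C-]=C(\N)[N+](C)(C)N` to `CC(C)=C(N)N(C)N`, the calculation has a reaction energy in electronic energy between the minima at the two ends of the path at B3LYP-D3(BJ)/def2-SVP in the gas phase that comes to -65.0 kcal/mol. Next in the same order comes a reaction energy in electronic energy between the minima at the two ends of the path at B3LYP/def2-SVP//B3LYP-D3(BJ)/def2-SVP in the gas phase that comes to -66.0 kcal/mol. The last two in that order are a reaction energy in electronic energy between the minima at the two ends of the path at M06-2X/def2-TZVP//B3LYP-D3(BJ)/def2-SVP in the gas phase that comes to -62.8 kcal/mol and a reaction energy in electronic energy between the minima at the two ends of the path at ωB97M-V/def2-TZVP//B3LYP-D3(BJ)/def2-SVP in the gas phase that comes to -62.7 kcal/mol.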